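In the diene `C/[CH:6]=[CH:5]/[CH:2]=[CH:8]/Cl` a methyl group sits on C6 and a chlorine on C8, the two ends of the chain C6, C5, C2, C8. In the aldehyde `C1CC([CH:9]=[O:4])C1` the carbonyl carbon C9 bears a cyclobutyl group and a double bond to O4. The step as a whole is drawn as `C/[CH:6]=[CH:5]/[CH:2]=[CH:8]/Cl.C1CC([CH:9]=[O:4])C1>>C[C@@H:6]1[CH:5]=[CH:2][C@H:8](Cl)[O:4][C@@H:9]1C1CCC1`.

The step drawn here, read from left to right, is a hetero-Diels-Alder reaction of a diene with a heterodienophile.

Two bonds form, C6-C9 and C8-O4, and they close the six-membered ring of `C[C@@H:6]1[CH:5]=[CH:2][C@H:8](Cl)[O:4][C@@H:9]1C1CCC1`. C5-C2 rises to a double bond, C6-C5 and C2-C8 drop to single bonds, and C9-O4 drops to a single bond.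

From these structures the forecaster judged that the methyl group and the chlorine would perturb the diene only mildly. It reasoned that an aldehyde with no electron-withdrawing group on the carbonyl carbon would be a poor partner. It expected the cycloaddition to need a demanding activation. For the reaction energy the forecaster reasoned that two pi bonds would give way to two sigma bonds. It thought the strength of the carbon-oxygen pi bond would make the step less exothermic than an all-carbon one. It expected some stabilization from the chlorine on the new ring, and it expected a downhill step overall.

What the word barrier means has to be fixed before any value is quoted: unless the sentence names something else, read every energy as electronic energy at ωB97M-V/def2-TZVP on geometries from B3LYP-D3(BJ)/def2-SVP in the gas phase and every barrier as measured from the separated molecules. The calculation follows the endo path, and at its transition state the reacting atoms form a ring of six atoms. That saddle point has a barrier of 24.5 kcal/mol in electronic energy above the separated molecules at ωB97M-V/def2-TZVP//B3LYP-D3(BJ)/def2-SVP in the gas phase. The blind forecast of 26.0 kcal/mol for the barrier in electronic energy above the separated molecules at ωB97M-V/def2-TZVP//B3LYP-D3(BJ)/def2-SVP in the gas phase turned out 1.5 kcal/mol too high, which counts as a hit.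

The same saddle point carries other numbers when the kind of energy changes. Zero-point energy comes next, with a barrier of 26.6 kcal/mol in electronic energy with zero-point energy above the separated molecules at ωB97M-V/def2-TZVP//B3LYP-D3(BJ)/def2-SVP in the gas phase. Enthalpy then brings a barrier of 25.5 kcal/mol in enthalpy above the separated molecules at ωB97M-V/def2-TZVP//B3LYP-D3(BJ)/def2-SVP in the gas phase. The free energy enters with a barrier of 40.6 kcal/mol in free energy (harmonic, 1 atm) above the separated molecules at ωB97M-V/def2-TZVP//B3LYP-D3(BJ)/def2-SVP in the gas phase. Going from electronic energy to free energy (harmonic, 1 atm) at B3LYP-D3(BJ)/def2-SVP in the gas phase raises the barrier, counted from the separated molecules, by 16.1 kcal/mol. The treatment of the low modes comes next, giving a barrier of 41.0 kcal/mol in free energy (low modes after Grimme, 1 atm) above the separated molecules at ωB97M-V/def2-TZVP//B3LYP-D3(BJ)/def2-SVP in the gas phase.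

The standard state of a free energy for dissolved molecules is the fixed reference concentration at which each species is counted, in place of the reference pressure of a gas. On that reference the calculation arrives at a barrier of 38.7 kcal/mol in free energy (harmonic, 1 M) above the separated molecules at ωB97M-V/def2-TZVP//B3LYP-D3(BJ)/def2-SVP in the gas phase. The low-mode treatment on the same reference brings a barrier of 39.1 kcal/mol in free energy (low modes after Grimme, 1 M) above the separated molecules at ωB97M-V/def2-TZVP//B3LYP-D3(BJ)/def2-SVP in the gas phase.

The step ends with a reaction energy of -22.5 kcal/mol in electronic energy between the minima at the two ends of the path at ωB97M-V/def2-TZVP//B3LYP-D3(BJ)/def2-SVP in the gas phase. The same minima show a reaction energy of -21.9 kcal/mol in electronic energy between the minima at the two ends of the path at B3LYP-D3(BJ)/def2-SVP in the gas phase. The separate molecules show a reaction energy of -25.4 kcal/mol in electronic energy between the separate, relaxed molecules of the two sides at ωB97M-V/def2-TZVP//B3LYP-D3(BJ)/def2-SVP in the gas phase. The blind forecast of -15.0 kcal/mol for the reaction energy in electronic energy between the separate, relaxed molecules of the two sides at ωB97M-V/def2-TZVP//B3LYP-D3(BJ)/def2-SVP in the gas phase turned out 10.4 kcal/mol too high.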